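`C[c:9]1[n:4][n:7][cH:8][n:1][n:6]1.[CH:2]#[CH:5]>>C[C@@:9]12[N:4]=[N:7][C@@H:8]([N:1]=[N:6]1)[CH:5]=[CH:2]2`

`C[c:9]1[n:4][n:7][cH:8][n:1][n:6]1.CC(C)[C:5]#[CH:2]>>CC(C)[C:5]1=[CH:2][C@@:9]2(C)[N:4]=[N:7][C@@H:8]1[N:1]=[N:6]2`

The two reactions shown share their class: either one, taken from left to right as drawn, is a Diels-Alder reaction of an azine with an alkyne.

Both reactions start from the same azine, a six-membered ring of four nitrogens and two carbons that runs C9, N4, N7, C8, N1, N6, with a methyl group on C9 and a hydrogen on C8. In the hydrogen member its partner on the left-hand side is acetylene, with C2 triple-bonded to C5. In the isopropyl member the partner is a terminal alkyne with the same two carbons. The right-hand side of each reaction is one bicyclic molecule: C9 and C8 are the bridgeheads, and three two-atom bridges link them, namely N4 and N7, N1 and N6, and C2 and C5.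

Two bonds form, the same pair in both reactions: C9-C2 and C8-C5. C2-C5 drops to a double bond. C9-N4, C9-N6, N7-C8 and N1-C8 each drop to a single bond, and N4-N7 and N6-N1 each rise to a double bond.

The one group that changes is the group on C5: hydrogen in the hydrogen member, isopropyl in the isopropyl member. It sits directly on an atom whose bonds change, on an alkyne carbon on the left-hand side and on an alkene carbon bonded to C8 on the right-hand side.

Neither the level nor the medium changes: each number is a reaction energy at B3LYP-D3(BJ)/def2-SVP in the gas phase; a reaction energy is, for both members, the difference between the separate, relaxed molecules of the two sides, left-hand side subtracted from right-hand side; structures are not part of the comparison: reactants and products are those of B3LYP-D3(BJ)/def2-SVP, and so are the harmonic frequencies; which member has the lower, that is the more negative, reaction energy is said only for differences above 1.0 kcal/mol; in the zero-point-corrected energy each molecule's electronic energy is raised by the zero-point energy of its harmonic vibrations.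

The hydrogen member's reaction energy in electronic energy amounts to -41.8 kcal/mol, the isopropyl member's to -40.5 kcal/mol, so that the hydrogen member lies 1.3 kcal/mol lower.

In the zero-point-corrected energy the reaction energy of the hydrogen member is -37.6 kcal/mol and that of the isopropyl member -37.0 kcal/mol; neither is named as the lower, since 0.6 kcal/mol is too close to call.

The difference, the isopropyl member's reaction energy less the hydrogen member's, is itself a reaction energy: that of a formal exchange, the isopropyl member's reaction run forwards and the hydrogen member's run backwards.

On going from electronic energy to the zero-point-corrected energy the reaction energy of the hydrogen member shifts by +4.2 kcal/mol, the one of the isopropyl member by +3.5 kcal/mol; that takes the difference from +1.3 kcal/mol to +0.6 kcal/mol: a change of 0.7 kcal/mol.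

For 100 counted pairs from 84 reactions of the class, 0.3 kcal/mol is the median size of a difference's change, 3.5 kcal/mol that of a reaction energy's shift; in eight pairs out of ten the change is 0.5 kcal/mol or less; a lower member can be named in electronic energy in 82 pairs: in the zero-point-corrected energy the same member is lower in 75, the other in none, and the call is too close in 7; this pair is one of the pairs counted for the class.

For a pair of the class that was not counted, take the difference as it stands in electronic energy and use that value in the zero-point-corrected energy: eight pairs out of ten stay within 0.5 kcal/mol; the ranking is kept in 75 of 82 ranked pairs; a difference changes by 0.3 kcal/mol in the median, a reaction energy on its own shifts by 3.5 kcal/mol: at least twice as much; the accuracy of the harmonic treatment is not what these counts test.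

In this pair the difference changes by 0.7 kcal/mol, outside the rule's 0.5 kcal/mol; in electronic energy the lower reaction energy belongs to the hydrogen member; in the zero-point-corrected energy the call is too close.

How often such an estimate holds was counted on some computed cases of the class; for further cases it may hold less often.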